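Two bonds have to be made in `CC(C)[C:4]#[N+:3][O-:9].C[C:6]([N+](=O)[O-])=[CH2:1]>>CC(C)[C:4]1=[N:3][O:9][C@:6](C)([N+](=O)[O-])[CH2:1]1`: C4-C1 and O9-C6. No bond breaks in this step as drawn, and the remaining changes lie in bonds that stay between the same atoms. On one side stand two molecules, the nitrile oxide `CC(C)[C:4]#[N+:3][O-:9]` and the nitroalkene `[CH2:1]=[C:6](C)[N+](=O)[O-]`. The nitrile oxide is a chain of three atoms: C4 carries the isopropyl group and is joined to N3 by a triple bond, N3 bears a positive formal charge, and O9 at the far end bears a negative formal charge. In the nitroalkene a double bond joins C1, a methylene end, to C6, which carries a methyl group and a nitro group. The chain therefore offers two ends, C4 and O9, and the alkene offers two ends, C1 and C6.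

The product pairs these ends in one way: C4 with the methylene end C1, and O9 with the carbon that bears the nitro group. C4-C1 forms, O9-C6 forms, and in the same step C1-C6 drops to a single bond. C4-N3 is drawn as a triple bond in the reactant and as a double bond in the product, and neither N3 nor O9 carries a formal charge there. The product `CC(C)[C:4]1=[N:3][O:9][C@:6](C)([N+](=O)[O-])[CH2:1]1` holds a five-membered ring made of C4, N3, O9, C6 and C1. C4 keeps its isopropyl group outside the ring, C1 is now a ring methylene between C4 and C6, and C6 bears four different groups, with one configuration drawn at that centre. At the saddle point of this step the reacting atoms form a ring of five atoms. How high does that saddle point stand?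

Energies are electronic, at B3LYP-D3(BJ)/def2-SVP; the barrier is counted from the complex of the two partners; each number in a solvent rests on single points at the gas-phase geometries and is set against the gas phase; 0.5 kcal/mol or less counts as about the same. The calculation finds a barrier of 15.6 kcal/mol in the gas phase. In the conductor-like model acetonitrile lowers the barrier by 2.5 kcal/mol and toluene lowers it by 1.2 kcal/mol. In SMD acetonitrile lowers the barrier by 2.8 kcal/mol and toluene lowers it by 1.2 kcal/mol. The conductor-like model and SMD lie within 0.5 kcal/mol of each other in the barrier, for each solvent. The charges are IAO charges. The labelled atoms are C4, N3 and O9 of the nitrile oxide, with C4 the carbon bearing the isopropyl group, and C1 and C6 of the nitroalkene, with C1 the methylene end and C6 the carbon bearing the methyl and nitro groups; at them C4-C1 and O9-C6 form, C1-C6 drops to a single bond, and C4-N3 is drawn double in the product where it is triple in the reactant. Signs aside, the labelled atoms bear about as much charge at the transition state as at the reactant end of the path. Take 100 steps computed alike whose labelled atoms bear about as much charge, signs aside, at the transition state: acetonitrile in the conductor-like model lowers the barrier in 51 of them, leaves it about the same in 33 and raises it in 16; this step is among the 51 with the lower barrier; in SMD acetonitrile lowers this step's barrier.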